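In the step `Br[C:5]#[N+:7][O-:1].O=C1CCC[CH:8]=[C:3]1Cl>>O=C1CCC[C@H:8]2[O:1][N:7]=[C:5](Br)[C@@:3]12Cl`, which bonds change at the reacting atoms, and how high is the barrier?

The ring of atoms in which the bonds change has five members at the saddle point: O1, N7 and C5 from the nitrile oxide, C3 and C8 from the enone. The nitrile oxide `[O-:1][N+:7]#[C:5]Br` brings a chain of three atoms. C5 carries the bromine and is joined to N7 by a triple bond, N7 carries the formal positive charge, and O1, joined to N7 by a single bond, carries the formal negative charge. The enone `O=C1CCC[CH:8]=[C:3]1Cl` brings two atoms, the ends of its carbon-carbon double bond. C3 carries the chlorine and stands next to the ketone carbon, while C8 carries a hydrogen and is joined to a methylene group of the six-membered ring.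

The two ends of the chain meet the two ends of the double bond. The carbon end of the chain, C5, bonds to the chlorine-bearing C3, and the oxygen end, O1, bonds to C8. Two bonds form in the same step, and no bond breaks as drawn. No atom is lost either: everything in the two reactants stands in the product `O=C1CCC[C@H:8]2[O:1][N:7]=[C:5](Br)[C@@:3]12Cl`. There C3 carries four groups: the chlorine, the ketone carbon, C5 and C8. C5 keeps its bromine and shares a double bond with N7. A new ring now shares the C3-C8 bond with the six-membered ring, and the drawing gives C3 and C8 each a defined configuration. The ketone, the chlorine and the bromine stay on their carbons throughout.

Each number in a solvent rests on single points at the gas-phase geometries, in electronic energy at B3LYP-D3(BJ)/def2-SVP, and is set against the gas phase; the barrier is counted from the complex of the two partners; up to 0.5 kcal/mol counts as about the same. For this step the calculation finds a barrier of 13.8 kcal/mol in the gas phase. In the conductor-like model acetonitrile lowers the barrier by 0.1 kcal/mol and toluene leaves it unchanged to the tenth of a kcal/mol: both count as about the same as in the gas phase. In SMD acetonitrile lowers the barrier by 0.6 kcal/mol and toluene lowers it by 0.1 kcal/mol: the second counts as about the same as in the gas phase. For each solvent the two continuum models, the conductor-like one and SMD, give barriers within 0.5 kcal/mol of each other. Charges are IAO charges. The labelled atoms are O1, N7 and C5 of the nitrile oxide and C3 and C8 of the enone: C5-C3 and O1-C8 are new bonds, C5-N7 drops to a double bond, and C3-C8 drops to a single bond. The labelled atoms bear 0.26 e less charge, whatever its sign, at the transition state than at the reactant end of the path. In every 100 steps computed alike whose labelled atoms bear over 0.10 e less charge, signs aside, at the transition state, acetonitrile in the conductor-like model lowers the barrier in 31, raises it in 33 and leaves it about the same in 36: this step belongs to the 36 with about the same barrier; in SMD acetonitrile lowers this step's barrier.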